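`CC(C)(C)[C:7]1=[CH:2][C@:9]2(C)[N:8]=[N:3][C@H:6]1[N:1]=[N:10]2>>CC(C)(C)[c:7]1[cH:6][n:3][n:8][c:9](C)[cH:2]1.[N:1]#[N:10]`

`COB(OC)[C:7]1=[CH:2][C@@:9]2(C)[N:8]=[N:3][C@@H:6]1[N:1]=[N:10]2>>COB(OC)[c:7]1[cH:6][n:3][n:8][c:9](C)[cH:2]1.[N:1]#[N:10]`

Taken from left to right as drawn, each of the two reactions is a retro-Diels-Alder loss of dinitrogen from the bicyclic adduct of an azine and an alkyne.

The tert-butyl member carries a tert-butyl group on C7 where the dimethoxyboryl member carries a dimethoxyboryl group. On the left-hand side of each reaction stands one bicyclic molecule with bridgeheads C6 and C9, bearing a hydrogen and a methyl group respectively. Three two-atom bridges link them: C7 and C2, N3 and N8, N1 and N10. On the right-hand side stand two molecules: a pyridazine ring made of C7, C6, N3, N8, C9 and C2, and dinitrogen, made of N1 and N10. In both reactions two bonds break, C9-N10 and N1-C6, and no pair of atoms unbonded on the left-hand side is bonded on the right-hand side. N10-N1, a double bond on the left-hand side, is a triple bond on the right-hand side. C9-N8, C9-C2, C6-N3 and C6-C7, single bonds on the left-hand side, gain double-bond character in the ring, of which N3-N8, drawn double on the left-hand side, is also a bond. On the left-hand side the changed group sits on C7, next to C6, an end of the broken N1-C6 bond, and two bonds from C9, an end of the broken C9-N10 bond. On the right-hand side it sits on C7 as a substituent of the ring, between C6 and C2.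

Structures are not part of the comparison: reactants and products are the gas-phase ones in both media; either member's reaction energy is a difference between the separate, relaxed molecules of the two sides: right-hand side less left-hand side; the level B3LYP-D3(BJ)/def2-SVP and electronic energy are common to the four reaction energies; lower means further towards the negative; at 1.0 kcal/mol or less apart, two reaction energies are too close to call. Taken in the gas phase, the reaction energy is -57.7 kcal/mol in the tert-butyl member's case and -55.6 kcal/mol in the dimethoxyboryl member's; the two differ by 2.1 kcal/mol, with the tert-butyl member the lower. In a conductor-like polarizable continuum model of acetonitrile the tert-butyl member shows a reaction energy of -59.5 kcal/mol, the dimethoxyboryl member one of -57.2 kcal/mol: the tert-butyl member is lower in reaction energy by 2.3 kcal/mol. Run the dimethoxyboryl member's reaction forwards and the tert-butyl member's backwards, on paper: the energy of that exchange is the dimethoxyboryl member's reaction energy less the tert-butyl member's. Between the gas phase and the conductor-like model of acetonitrile the shifts in reaction energy are -1.8 kcal/mol for the tert-butyl member, -1.6 kcal/mol for the dimethoxyboryl member; the difference reads +2.1 kcal/mol in the gas phase and +2.3 kcal/mol in the conductor-like model of acetonitrile and so changes by 0.2 kcal/mol. The count for this class covers 53 pairs built from 42 reactions: a reaction energy shifts by 1.8 kcal/mol in the median, a difference by 0.3 kcal/mol (sizes only); eight in ten differences change by 0.5 kcal/mol at most; for the 30 pairs that can be ranked in the gas phase, the ranking in the conductor-like model of acetonitrile is the same in 28, reversed in none and too close to call in 2; this pair is one of the pairs counted for the class. Looking ahead to the next pair of this class, carry the difference in the gas phase over unchanged; eight times out of ten the difference in the conductor-like model of acetonitrile lies within 0.5 kcal/mol of that; the ranking is kept in 28 of 30 ranked pairs; single reaction energies are shifted at least twice as much, 1.8 kcal/mol against 0.3 kcal/mol in the median; whether the continuum model is right in itself, these counts do not say. In this pair the difference changes by 0.2 kcal/mol, within the rule's 0.5 kcal/mol; the ranking is the same both times: the tert-butyl member lies lower in the gas phase and in the conductor-like model of acetonitrile.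

How often such an estimate holds was counted on some computed cases of the class; for further cases it may hold less often.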